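The question is how far along its path the saddle point of this step lies, and where that places the step among the others of its class. The groups on and next to the reacting atoms can be read off the reaction as drawn: `O=c1o[cH:8][cH:6][cH:7][c:4]1Cl.c1ccc([C:1]#[CH:9])nc1>>O=C1O[C@H:8]2[CH:6]=[CH:7][C@:4]1(Cl)[CH:9]=[C:1]2c1ccccn1`. As drawn, from left to right, this step is a Diels-Alder reaction of a 2-pyrone with an alkyne.

The pyrone is a six-membered ring of five carbons and one oxygen, and its ring contains an ester group. Its diene runs through C4, C7, C6 and C8. At one end of the diene, C4 carries a chlorine atom and is bonded directly to the carbonyl carbon of the ester group. At the other end, C8 carries a hydrogen and is bonded to the ring oxygen of the same group. The inner atoms C6 and C7 each carry a hydrogen. On the alkyne, C1 carries a pyridine ring, attached through the ring carbon next to the pyridine nitrogen, while C9 is the terminal carbon and carries a hydrogen.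

Two bonds form. C4-C9 joins the chlorine-bearing carbon of the pyrone to the terminal carbon of the alkyne, and C8-C1 joins the oxygen-bearing carbon of the pyrone to the pyridine-bearing carbon of the alkyne. No bond breaks outright. Drawn with alternating bonds, the pyrone has double bonds at C4-C7 and C6-C8 and a single bond at C7-C6. In the product, C4-C7 drops to a single bond, C6-C8 drops to a single bond, and C7-C6 rises to a double bond. C9-C1, the triple bond of the alkyne, is a double bond in the product.

C4 and C8 are the two bridgehead atoms of the bicyclic product. Three bridges link them: the ester group, the C6 and C7 pair, and the C9 and C1 pair. C4 keeps its chlorine and its bond to the carbonyl carbon, and C8 keeps its hydrogen and its bond to the ring oxygen. The pyridine ring stands on the alkene carbon bonded to C8, and the hydrogen-bearing alkene carbon C9 is bonded to the chlorine-bearing C4.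

Energies are electronic, at B3LYP-D3(BJ)/def2-SVP in the gas phase, counted from the complex of the two partners; how far a bond has come means the share made of its change in Wiberg bond order between the path's two ends. The barrier comes to 22.1 kcal/mol, the reaction energy to -32.6 kcal/mol. The saddle point in numbers: C4-C9 2.27 Å (bond order 0.31) and C8-C1 2.15 Å (bond order 0.36). There the two forming bonds have come 34% of their way on the mean; in its class, 234 steps computed alike, the median is 33% and eight of ten lie between 31% and 35%: this step lies at the upper edge of that span, within a point of its end. Of these steps the half with a reaction energy of -32.0 kcal/mol or under has its saddle points at a median of 32%, the other half at 34%: in this class the bonds have come less far at the saddle points of the more downhill steps; this step is of the more downhill half. Its class beside two others computed alike, in the order of their median reaction energies; each gives that median and the median of how far the bonds have come at the saddle points: 286 steps of the kind a [4+2] cycloaddition of an alpha-oxoketene with an alkyne to a 4H-pyran-4-one: -58.4 kcal/mol, 24%; this step's own class, 234 steps: -32.0 kcal/mol, 33%; 89 steps of the kind a four-centre beta-elimination of a 2-substituted ethylsilane: -6.9 kcal/mol, 54%. Eight of ten or more of the steps of this step's class keep within 2 points of its median; allow for as much on a next step of the class; less far the more downhill that next step is.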